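`O=c1o[cH:8][cH:9][cH:3][cH:1]1.CN(C)[CH:7]=[CH2:4]`

The ring oxygen of the pyrone sits on C8 and its carbonyl carbon sits on C1, while the dimethylamino group of the alkene sits on C7 and C4 is a methylene end: `O=c1o[cH:8][cH:9][cH:3][cH:1]1.CN(C)[CH:7]=[CH2:4]>>CN(C)[C@@H:7]1[C@@H:8]2OC(=O)[C@@H:1]([CH:3]=[CH:9]2)[CH2:4]1`. Two bonds form, C1-C4 and C8-C7. In the pyrone ring, C1-C3 and C9-C8 drop to single bonds and C3-C9 rises to a double bond, while C4-C7 drops to a single bond. The ring oxygen stays on C8 and the dimethylamino group stays on C7, and the lactone forms a bridge between C8 and C1 in the drawn product. The step drawn here, read from left to right, is a Diels-Alder reaction of a 2-pyrone with an alkene.

The forecaster reasoned that the carbonyl group would leave the four-carbon diene part electron-poor and that the dimethylamino group would leave the alkene strongly electron-rich. The forecaster expected nucleophilic charge to gather on C4. The forecaster mistakenly held that bonding at C1 should push electron density onto the carbonyl oxygen (it would leave the charge on C3 and C8, out of conjugation with the carbonyl), and expected C7 to develop iminium character. The forecaster argued that C8 and C7 would both be stabilized in the charge-separated picture, so no driving force should close C8-C7 early. C1-C4 should therefore change before C8-C7. Beyond the saddle point the path should cross a flattened zwitterion-like region, and the forecaster pictured that as two stages through one transition state. The forecaster judged that the two partners would complement each other well, so the barrier above their complex should be eased. The transition state should be central overall.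

In what follows, energies are given in electronic energy at B3LYP-D3(BJ)/def2-SVP in the gas phase, unless something else is named, and a barrier is counted from the complex of the two partners. Throughout, the bond orders are of Wiberg's kind, in the IAO basis and the charges are IAO charges.

Where does the transition state lie? The transition state lies at 44% of the stretch of the path in which the bonds change. For the atom pairs C1-C4 and C8-C7, at 44% of the stretch of the path in which the bonds change the electronic energy at B3LYP-D3(BJ)/def2-SVP in the gas phase is 26.5 kcal/mol above the complex of the two partners, with C1-C4 at 1.90 Å (bond order 0.58), C8-C7 at 2.57 Å (0.24). Concerning position, the blind forecast that the transition state would be central holds: the two forming bonds have made 43% of their change in bond order at the transition state, on average: by that measure (under 40% early, over 60% late) it is central; where it lies on the way, in per cent of the stretch, is another measure. The climb to this saddle point appears as a barrier in electronic energy above the complex of the two partners at ωB97M-V/def2-TZVP//B3LYP-D3(BJ)/def2-SVP in the gas phase that comes to 30.6 kcal/mol. The path's own profile has a barrier in electronic energy above the complex of the two partners at B3LYP-D3(BJ)/def2-SVP in the gas phase that comes to 26.5 kcal/mol. The blind forecast of 12.0 kcal/mol for the barrier in electronic energy above the complex of the two partners at B3LYP-D3(BJ)/def2-SVP in the gas phase was 14.5 kcal/mol too low.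

Do the two forming bonds change together or one after the other? The blind forecast that C1-C4 would change before C8-C7 along the path holds: along the path C8-C7 lags behind C1-C4. Bond by bond, C1-C4 is half changed at 39% of the stretch of the path in which the bonds change, and C8-C7 is half changed at 65% of that stretch. The next look goes to C8-C7: at 97% of the stretch of the path in which the bonds change the electronic energy at B3LYP-D3(BJ)/def2-SVP in the gas phase is 2.4 kcal/mol above the complex of the two partners, with C1-C4 at 1.57 Å (bond order 0.94), C8-C7 at 1.79 Å (0.83). At 97% of that stretch the path is not yet at its end: the energy there lies 12.5 kcal/mol above the minimum at the product end of the path. The calculation gives a reaction energy in electronic energy between the minima at the two ends of the path at B3LYP-D3(BJ)/def2-SVP in the gas phase that comes to -10.1 kcal/mol. The blind forecast that the path would run in two stages does not hold: the path runs in one stage. This step's reaction energy is better taken from ωB97M-V/def2-TZVP, which on the same geometries gives -17.8 kcal/mol.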